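`CC[CH:6]=[N+:1]=[N-:7].CC(C)(C)[C:4]#[C:3]C`

Let us start at the one place on the board that changes: the group on C4 of the alkyne. We try five groups there, namely tert-butyl, isopropyl, propyl, acetoxymethyl and cyclobutyl. The methyl group on C3, at the other end of the triple bond, is common to all five. So is the partner, the diazo compound `CCC=[N+]=[N-]`.

We write out one member in full, the tert-butyl one, with its labels: `CC[CH:6]=[N+:1]=[N-:7].CC(C)(C)[C:4]#[C:3]C>>CC[C@H:6]1[N:1]=[N:7][C:4](C(C)(C)C)=[C:3]1C`. All five members share these labels. Take a moment with the drawing. C6 is the diazo carbon and carries an ethyl group and a hydrogen. N1 is the central nitrogen with the positive charge as drawn, and N7 is the terminal nitrogen with the negative charge.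

Reading across the arrow, two bonds form. C6-C3 is one new bond and N7-C4 is the other. C6-N1 drops to a single bond, and C3-C4 drops to a double bond. The product as drawn, `CC[C@H:6]1[N:1]=[N:7][C:4](C(C)(C)C)=[C:3]1C`, has a ring of five atoms: C6, N1, N7, C4 and C3. Its formal charges are gone. In every member the reacting atoms form a ring of five atoms at the transition state.

Now let us put the alkynes next to each other. Beside the tert-butyl compound `C[C:3]#[C:4]C(C)(C)C` we write the isopropyl compound `C[C:3]#[C:4]C(C)C` and the propyl compound `C[C:3]#[C:4]CCC`. Then come the acetoxymethyl compound `C[C:3]#[C:4]COC(C)=O` and the cyclobutyl compound `C[C:3]#[C:4]C1CCC1`. In each of them the varied group stands directly on C4, the carbon that meets N7. Its neighbour C3 is the carbon that meets C6.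

What can we sort by? Look at the carbon of each group that is bonded to C4. In tert-butyl that carbon carries three methyl groups, and it is quaternary. In isopropyl it carries two methyl groups and a hydrogen. In cyclobutyl it carries a hydrogen and two ring carbons, and it belongs to a four-membered ring. Those two are methine carbons. In propyl and acetoxymethyl it is a methylene carbon: the propyl chain goes on to an ethyl group, and the acetoxymethyl group goes on to the oxygen of an ester. That leaves three sets as drawn: one quaternary carbon, two methines and two methylenes. The ring size and the atoms that take up the new bonds are shared throughout.

These are the questions we have open. How high is the climb for each group? Do our three sets stand apart in it? And which other quantity changes from member to member along with it?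

We need an energy scale at this point. Unless something else is named, an energy here is an electronic energy at ωB97M-V/def2-TZVP on geometries from B3LYP-D3(BJ)/def2-SVP in the gas phase and a barrier is counted from the complex of the two partners.

We begin with tert-butyl, where the calculation gives a 21.3 kcal/mol barrier in electronic energy above the complex of the two partners at ωB97M-V/def2-TZVP//B3LYP-D3(BJ)/def2-SVP in the gas phase for the tert-butyl member. Next on the board stand the two three-carbon groups, one branched at the carbon on C4 and one straight, and here we find that the barrier in electronic energy above the complex of the two partners at ωB97M-V/def2-TZVP//B3LYP-D3(BJ)/def2-SVP in the gas phase for the isopropyl member, 20.8 kcal/mol, and that for the propyl member, 20.7 kcal/mol, are about the same. That leaves one pair, a methylene and a methine, and for those two the computed result is that the barrier in electronic energy above the complex of the two partners at ωB97M-V/def2-TZVP//B3LYP-D3(BJ)/def2-SVP in the gas phase for the acetoxymethyl member, 20.1 kcal/mol, and that for the cyclobutyl member, 20.5 kcal/mol, are about the same. The five computed values cover a range of 1.2 kcal/mol between the lowest and the highest value of the barrier in electronic energy above the complex of the two partners at ωB97M-V/def2-TZVP//B3LYP-D3(BJ)/def2-SVP in the gas phase in the series.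

Let us take the other quantities one at a time, beginning with the reaction energy. For the ring closure with tert-butyl on C4, the calculation arrives at a reaction energy for the tert-butyl member of -52.3 kcal/mol in electronic energy between the minima at the two ends of the path at ωB97M-V/def2-TZVP//B3LYP-D3(BJ)/def2-SVP in the gas phase. Under it we write a reaction energy for the isopropyl member of -52.9 kcal/mol in electronic energy between the minima at the two ends of the path at ωB97M-V/def2-TZVP//B3LYP-D3(BJ)/def2-SVP in the gas phase. The straight chain comes with a reaction energy for the propyl member of -52.8 kcal/mol in electronic energy between the minima at the two ends of the path at ωB97M-V/def2-TZVP//B3LYP-D3(BJ)/def2-SVP in the gas phase. The ester-bearing group brings a reaction energy for the acetoxymethyl member of -53.0 kcal/mol in electronic energy between the minima at the two ends of the path at ωB97M-V/def2-TZVP//B3LYP-D3(BJ)/def2-SVP in the gas phase. The four-membered ring stands at a reaction energy for the cyclobutyl member of -53.4 kcal/mol in electronic energy between the minima at the two ends of the path at ωB97M-V/def2-TZVP//B3LYP-D3(BJ)/def2-SVP in the gas phase.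

Now we go to the saddle point itself. How far apart are the atoms of the two forming bonds there? The optimised structures have 2.28 Å for C6-C3 and 2.36 Å for N7-C4 at the transition state of the tert-butyl member, and 2.29 Å for C6-C3 and 2.33 Å for N7-C4 at the transition state of the isopropyl member. We pencil in 2.28 Å for C6-C3 and 2.33 Å for N7-C4 at the transition state of the propyl member, then 2.25 Å for C6-C3 and 2.36 Å for N7-C4 at the transition state of the acetoxymethyl member, and then 2.26 Å for C6-C3 and 2.34 Å for N7-C4 at the transition state of the cyclobutyl member.

Next we switch from distances to bond orders: by bond order is meant the Wiberg bond order in the IAO basis, at B3LYP-D3(BJ)/def2-SVP. How far have C6-C3 and N7-C4 come on that measure? In the calculation, the two forming bonds have made 25% of their change in bond order on average at the transition state of the tert-butyl member, and the two forming bonds have made 25% of their change in bond order on average at the transition state of the isopropyl member. For the remaining three, the two forming bonds have made 26% of their change in bond order on average at the transition state of the propyl member, the two forming bonds have made 25% of their change in bond order on average at the transition state of the acetoxymethyl member, and the two forming bonds have made 26% of their change in bond order on average at the transition state of the cyclobutyl member. The transition state is early in all five members.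

One question stays on the board. How evenly do the two forming bonds change? For the quaternary carbon and the branched three-carbon group we find a synchronicity of 0.87 at the transition state of the tert-butyl member and a synchronicity of 0.88 at the transition state of the isopropyl member. The computed column closes with a synchronicity of 0.88 at the transition state of the propyl member, a synchronicity of 0.83 at the transition state of the acetoxymethyl member and a synchronicity of 0.86 at the transition state of the cyclobutyl member.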